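As drawn, the step brings together an anion and a neutral bromide: partner A is `C[O-:1]`, which bears O1, and partner B is `C=C[CH2:4][Br:8]`, which bears C4 and Br8. O1 carries a formal negative charge and one methyl group. C4 is a methylene carbon bonded to Br8 on one side and to a vinyl group on the other, which makes it an allylic position. Two bonds change. O1-C4 forms, C4-Br8 breaks, and the products are the ether `C=CCOC` and free bromide `[Br-]`.

What would one expect from these structures alone? The forecaster pictured a single substitution event at C4, with oxygen arriving as bromine leaves. The forecaster reasoned that the neighbouring vinyl group would stabilise the carbon centre at the transition state, and that a small basic nucleophile with a good leaving group should make the encounter favourable. The forecaster argued that the polar medium would stabilise the localised charge of the anion more than the spread-out charge of the transition state, so that the barrier should not be tiny. For the geometry, the forecaster expected both changing bonds to be clearly stretched beyond their normal lengths. The forecaster judged that the lengthening of the bond to bromine would cost more bond order than the distant oxygen would yet have supplied, so it thought C4-Br8 would be the further along of the two.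

The optimised saddle point has lengths of 2.57 Å for O1-C4 and 2.20 Å for C4-Br8 at the transition state. For reference, the path begins with a C4-Br8 distance of 2.02 Å at the reactant end of the path and ends with an O1-C4 distance of 1.42 Å at the product end of the path. On the oxygen side, the blind forecast of 2.05 Å for O1-C4 at the transition state came out 0.52 Å too short. The forecast of 2.45 Å for C4-Br8 came out 0.25 Å too long.

How far has each bond come? A convention is needed here: by bond order is meant the Wiberg bond order in the IAO basis, by charge the IAO charge, at B3LYP-D3(BJ)/ma-def2-SVP (with p functions on hydrogen). In these terms O1-C4 stands at 12% of its change in bond order at the transition state, and C4-Br8 stands at 23% of its change in bond order. Regarding the order of the two events, the blind forecast that C4-Br8 would be further along than O1-C4 at the transition state has the numbers leaning in its favour: they put C4-Br8 ahead, though not by enough on every measure for a firm call. As to the location on the path, the transition state is early. The flow of electrons can be followed through the fragments: partner A has given up 0.17 e of charge at the transition state, and partner B has taken up 0.17 e of charge at the transition state.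

The energies require their own convention: the level is ωB97M-V/def2-TZVP//B3LYP-D3(BJ)/ma-def2-SVP (with p functions on hydrogen) in a conductor-like polarizable continuum model of acetonitrile and the energies are given in electronic energy, unless something else is named; a barrier is counted from the separated molecules; the geometries were optimised in that medium too. The calculation finds a barrier in electronic energy above the separated molecules at ωB97M-V/def2-TZVP//B3LYP-D3(BJ)/ma-def2-SVP (with p functions on hydrogen) in a conductor-like polarizable continuum model of acetonitrile that comes to 1.4 kcal/mol. For the height of this step, the blind forecast of 14.0 kcal/mol for the barrier in electronic energy above the separated molecules at ωB97M-V/def2-TZVP//B3LYP-D3(BJ)/ma-def2-SVP (with p functions on hydrogen) in a conductor-like polarizable continuum model of acetonitrile came out 12.6 kcal/mol too high. What does it cost to bring each partner into shape? The decomposition is available at the level of the geometry, where the 0.1 kcal/mol of electronic energy to distort partner A, the 3.4 kcal/mol of electronic energy to distort partner B and the electronic interaction energy of -3.1 kcal/mol between them add up to the barrier of 0.4 kcal/mol in electronic energy above the separated molecules at B3LYP-D3(BJ)/ma-def2-SVP (with p functions on hydrogen) in a conductor-like polarizable continuum model of acetonitrile. The step closes with a reaction energy of -55.7 kcal/mol in electronic energy between the separate, relaxed molecules of the two sides at ωB97M-V/def2-TZVP//B3LYP-D3(BJ)/ma-def2-SVP (with p functions on hydrogen) in a conductor-like polarizable continuum model of acetonitrile.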